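`C/[N:1]=[C:9](\O)[N:6]=[C:8](C)C`

Four atoms carry every change in this step: N1, C9, N6 and C8, which at the saddle point form a ring of four reacting atoms. In the open-chain reactant `C/[N:1]=[C:9](\O)[N:6]=[C:8](C)C` they stand in a row. N1 bears a methyl group and is doubly bonded to C9, C9 carries the hydroxyl group and is singly bonded to N6, and N6 is doubly bonded to C8, the carbon with two methyl groups. The two ends of the row, N1 and C8, are unconnected. In the product `C[N:1]1[C:8](C)(C)[N:6]=[C:9]1O` the bond C8-N1 forms. Around it, C8-N6 drops to a single bond, C9-N6 rises to a double bond, and C9-N1 drops to a single bond. The whole step reads `C/[N:1]=[C:9](\O)[N:6]=[C:8](C)C>>C[N:1]1[C:8](C)(C)[N:6]=[C:9]1O`.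

The saddle point and the minima on both sides of it were optimised at B3LYP-D3(BJ)/def2-SVP, and the two other levels considered are single points on those geometries. Two questions are open for this case. How high is the barrier to closing the ring? By how much does that number move when the level is changed?

As a convention, energies are given in electronic energy at B3LYP-D3(BJ)/def2-SVP in the gas phase, unless something else is named, and a barrier is counted from the minimum at the reactant end of the path.

The shifts come before the absolute values. Taking away the dispersion correction leads to the neighbouring level, and at B3LYP-D3(BJ)/def2-SVP, in electronic energy, the D3(BJ) dispersion term moves the barrier, counted from the minimum at the reactant end of the path, by 0.5 kcal/mol, which counts as about the same. The next change of level replaces both functional and basis set, and here the calculation gives a definite direction: in electronic energy in the gas phase, the change from B3LYP-D3(BJ)/def2-SVP to M06-2X/def2-TZVP//B3LYP-D3(BJ)/def2-SVP raises the barrier, counted from the minimum at the reactant end of the path, by 1.5 kcal/mol.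

What is shown concerns these levels and this one saddle point only. For the barriers themselves, the calculation gives the following account: on the geometries optimised at B3LYP-D3(BJ)/def2-SVP, the saddle point's and those of the minima on both sides, the barrier in electronic energy above the minimum at the reactant end of the path in the gas phase comes to 34.6 kcal/mol at B3LYP-D3(BJ)/def2-SVP, 35.0 kcal/mol at B3LYP/def2-SVP and 36.0 kcal/mol at M06-2X/def2-TZVP.

For the energy of the closed product relative to the open chain, the geometry's own level gives an 11.8 kcal/mol reaction energy in electronic energy between the minima at the two ends of the path at B3LYP-D3(BJ)/def2-SVP in the gas phase. The calculation gives a 12.7 kcal/mol reaction energy in electronic energy between the minima at the two ends of the path at B3LYP/def2-SVP//B3LYP-D3(BJ)/def2-SVP in the gas phase. The remaining level gives a 9.3 kcal/mol reaction energy in electronic energy between the minima at the two ends of the path at M06-2X/def2-TZVP//B3LYP-D3(BJ)/def2-SVP in the gas phase.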